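Start with the bonds to be made and unmade in `[CH:6]#[N+:2][NH-:1].C[Si](C)(C)O[CH:7]=[CH2:9]>>C[Si](C)(C)O[C@@H:7]1[NH:1][N:2]=[CH:6][CH2:9]1`: C6-C9 and N1-C7 are the new ones, and C6-N2 and C9-C7 are the multiple bonds that lose order. As drawn, from left to right, this step is a 1,3-dipolar cycloaddition of a nitrile imine to an alkene.

What are the two molecules? One partner, `[CH:6]#[N+:2][NH-:1]`, is a chain of three atoms: C6, N2 and N1. C6 carries one hydrogen and a triple bond to N2, N2 carries the formal positive charge, and N1 carries one hydrogen and the formal negative charge. The other partner, `[CH2:9]=[CH:7]O[Si](C)(C)C`, is a vinyl ether. You can see that C7 and C9 are joined by a double bond and that C9 is a methylene end. C7 carries one hydrogen and an oxygen, and that oxygen carries the trimethylsilyl group.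

Which end meets which? Read the labels: the carbon end of the chain, C6, joins the methylene end, C9, and the nitrogen end, N1, joins C7, the carbon with the oxygen on it. And the two multiple bonds? C9-C7 drops to a single bond, and C6-N2 passes from a triple bond to a double bond.

The product, `C[Si](C)(C)O[C@H:7]1[CH2:9][CH:6]=[N:2][NH:1]1`, has a new five-membered ring made of C7, N1, N2, C6 and C9. In that ring C9 is a methylene group, N1 bears its hydrogen, and C7 bears the silylated oxygen and one hydrogen, with a defined configuration as drawn.

Geometries from B3LYP-D3(BJ)/def2-SVP; on them electronic energies in the gas phase, barriers from the separated molecules. This step's barrier is 3.7 kcal/mol at B3LYP-D3(BJ)/def2-SVP and 8.2 kcal/mol at ωB97M-V/def2-TZVP: it moves by +4.5 kcal/mol. Eight of ten of the 173 steps of its class computed alike show a move between +3.0 kcal/mol and +5.3 kcal/mol, with a median of +3.7 kcal/mol: this step lies inside that span. A next step of this class computed alike: its barrier at B3LYP-D3(BJ)/def2-SVP plus the class's median, give or take 1.6 kcal/mol, is what to expect at ωB97M-V/def2-TZVP: it held in eight of ten or more of these steps. For this step too the sum came within the allowance: 7.4 kcal/mol, 0.8 kcal/mol from its barrier at ωB97M-V/def2-TZVP; with nothing added the two barriers lie 4.5 kcal/mol apart; this step is one of the 173 steps counted.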